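At the reactant end of the path, before any bond has started to change, two molecules are present, and the whole step with its labelled atoms is `C1CO[B:4]([CH2:1][CH:6]=[CH2:7])O1.C1CC1[CH:8]=[O:5]>>C1CO[B:4]([O:5][C@@H:8](C2CC2)[CH2:7][CH:6]=[CH2:1])O1`. As drawn, from left to right, this step is an allylboration of an aldehyde.

Which molecule brings the boron? It is a cyclic boron compound. B4 stands in a five-membered ring, bonded to two ring oxygens, and those two oxygens are joined to each other through a bridge of two methylene groups. Outside that ring, B4 bears an allyl group, attached through its methylene end, C1. The chain runs from C1 to the methine carbon C6, and C6 is double-bonded to C7, a terminal methylene carbon. The three carbons of the allyl group carry hydrogen and no other substituent.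

And the other molecule? It is cyclopropanecarbaldehyde. C8 is the carbonyl carbon, double-bonded to O5. C8 carries one hydrogen and a cyclopropyl group, a three-membered carbon ring joined directly to it. O5 bears nothing beyond its bond to C8.

Which bonds form and which break? Two bonds form and one breaks. C7-C8 forms, joining the terminal methylene carbon of the allyl group to the carbonyl carbon. B4-O5 forms, joining the boron to the carbonyl oxygen. C1-B4 breaks, so the allyl group parts from boron at the opposite end of the chain.

What happens to the bonds in between? C6-C1 rises to a double bond. C7-C6 drops to a single bond. O5-C8 drops to a single bond.

What stands at the product end? B4 remains in its five-membered ring and now bears O5 in the place of C1. O5 is singly bonded to C8, which is a stereocentre as drawn and carries a hydrogen, the cyclopropyl group and C7. C7 is now a methylene group between C8 and C6, and C6 is double-bonded to C1, the new terminal methylene carbon.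

Through which atoms do these changes run? At the saddle point the reacting atoms C1, C6, C7, C8, O5 and B4 form a ring of six atoms, with the shape of a boat.

How far a bond has come means the share that it has made of its change in Wiberg bond order between the path's two ends; energies are electronic, at B3LYP-D3(BJ)/def2-SVP, in the gas phase, counted from the complex of the two partners. The barrier comes to 18.7 kcal/mol, the reaction energy to -29.7 kcal/mol. At the saddle point C7-C8 measures 2.21 Å (bond order 0.35), B4-O5 measures 1.51 Å (bond order 0.76) and C1-B4 measures 1.80 Å (bond order 0.62). There the three forming and breaking bonds have come 45% of their way on the mean; in its class, 67 steps computed alike, the median is 38% and eight of ten lie between 29% and 45%: this step lies at the upper edge of that span, within a point of its end. Up to a reaction energy of -36.4 kcal/mol, their median, these steps make up the more downhill half, with saddle points at a median of 34%; the other half at 43%: in this class the bonds have come less far at the saddle points of the more downhill steps; this step is of the less downhill half. Beside two other classes computed alike, from the most downhill on, each with its median reaction energy and the median of how far the bonds have come at its saddle points: this step's own class, 67 steps: -36.4 kcal/mol, 38%; 415 steps of the kind a 1,3-dipolar cycloaddition of a nitrone to an alkene: -20.9 kcal/mol, 39%; 509 steps of the kind a Cope rearrangement: -2.0 kcal/mol, 49%. Eight of ten or more of the steps of this step's class keep within 9 points of its median; allow for as much on a next step of the class; less far the more downhill that next step is.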